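In `CC(C)(C)O[C@@H:8](C)/[CH:1]=[CH:9]\[CH:2]=[CH2:4]>>CC(C)(C)O/[C:8](C)=[CH:1]/[CH:9]=[CH:2]\[CH3:4]`, one bond has to be made, H8-C4, and one has to be broken, H8-C8. The step drawn here, read from left to right, is a [1,5]-sigmatropic hydrogen shift.

The reactant, `[CH2:4]=[CH:2]/[CH:9]=[CH:1]\[C@H:8](C)OC(C)(C)C`, is an open-chain tert-butyl ether with its oxygen on C8. C8 is a stereocentre: it carries the tert-butoxy oxygen, a methyl group, H8 and C1. From C1 a conjugated diene runs through C9 and C2 to C4, with double bonds between C1 and C9 and between C2 and C4. C1, C9 and C2 each carry one hydrogen, and C4 is a methylene end. As drawn, the C1-C9 double bond is cis: C8 and C2 stand on the same side of it. H8 starts on C8 and ends on C4, the other terminus of the stretch C8, C1, C9, C2, C4. The bonds from C8 to the oxygen and to the methyl group stay in place. In the same step, the C8-C1 bond rises to a double bond and so does the C9-C2 bond, while the C1-C9 bond drops to a single bond and the C2-C4 bond drops to a single bond.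

The product, `[CH3:4]/[CH:2]=[CH:9]\[CH:1]=[C:8](/C)OC(C)(C)C`, is an enol ether: C8 now bears no hydrogen and is doubly bonded to C1, and C4 has become a methyl group that carries the former H8. As drawn, the new C9-C2 double bond is cis, and the methyl group on C8 stands cis to C9 across the new C8-C1 double bond.

Electronic energies in the gas phase, barriers from the reactant at its lowest located minimum; both levels on geometries from B3LYP-D3(BJ)/def2-SVP. This step's barrier is 35.5 kcal/mol at B3LYP/def2-SVP and 33.1 kcal/mol at B3LYP-D3(BJ)/def2-SVP: it moves by -2.4 kcal/mol. Among the 502 steps of its class computed alike the median move is -1.2 kcal/mol; between -2.9 kcal/mol and +0.6 kcal/mol lie eight of ten: this step lies inside that span. For a next step of this class computed alike: add the class's median to the barrier at B3LYP/def2-SVP and allow for 1.8 kcal/mol: so near the sum came to the barrier at B3LYP-D3(BJ)/def2-SVP in eight of ten or more of these steps. For this step the sum is 34.3 kcal/mol and the barrier at B3LYP-D3(BJ)/def2-SVP 33.1 kcal/mol: 1.2 kcal/mol apart, within the allowance.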